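`C=C[C:5]#[N+:8][O-:2].O=C1C=C(Br)C(=O)[CH:7]=[CH:3]1`

Two bonds form in this step, C5-C7 and O2-C3, and they join the two reactants at both ends of a three-atom chain; C5-N8 drops to a double bond and C7-C3 drops to a single bond, while N8-O2 is drawn as a single bond on both sides of the equation. The reaction as drawn is `C=C[C:5]#[N+:8][O-:2].O=C1C=C(Br)C(=O)[CH:7]=[CH:3]1>>C=C[C:5]1=[N:8][O:2][C@@H:3]2C(=O)C=C(Br)C(=O)[C@H:7]12`.

One reactant, `C=C[C:5]#[N+:8][O-:2]`, holds that chain. C5 is triple-bonded to N8, N8 carries a formal positive charge, and O2, bonded to N8, carries a formal negative charge. The one substituent on the chain is a vinyl group on C5, and its two carbons stand outside the list of bonds that change.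

The other reactant, `O=C1C=C(Br)C(=O)[CH:7]=[CH:3]1`, is a bromobenzoquinone: a six-membered carbon ring with two ketone groups opposite each other and a carbon-carbon double bond on each side between them. C7 and C3 are the two atoms of the ring double bond that carries no bromine. Each bears one hydrogen, and each is bonded directly to a ketone carbon. The bromine stands on the other ring double bond, on the carbon bonded to the ketone carbon that is attached to C7.

The product, `C=C[C:5]1=[N:8][O:2][C@@H:3]2C(=O)C=C(Br)C(=O)[C@H:7]12`, has a new five-membered ring of C5, N8, O2, C3 and C7, fused to the six-membered ring. The vinyl group stays on C5, outside the new ring. C3 and C7 each keep their hydrogen and are drawn as stereocentres. Both ketone groups remain in the six-membered ring, which keeps one double bond, the one with the bromine on it. In the product the bromine thus stands on the side of the six-membered ring where C5 is attached, and the oxygen of the new ring on the opposite side.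

54 reactions that we have computed ourselves make up a card of this reaction's class: each, as drawn, a 1,3-dipolar cycloaddition of a nitrile oxide to an alkene, each with a path that joins its two ends; all of them pair a nitrile oxide with a doubly activated cyclic alkene; of this reaction the same holds, and the card was counted without it. The level is ωB97M-V/def2-TZVP//B3LYP-D3(BJ)/def2-SVP in the gas phase, the energies are electronic, and a barrier counts from the separated molecules. On the card the middle eight tenths of the barriers run from 5.1 kcal/mol to 12.6 kcal/mol, around a median of 7.4 kcal/mol: that median is the estimate for this reaction. Tried on its own members, each left out in turn, the median of the others misses the calculated barrier by 2.3 kcal/mol on the mean; 56% of these estimates lie within two kcal/mol. This reaction's calculated barrier is 8.8 kcal/mol. That lies inside the span of the card's middle eight tenths. At 1.4 kcal/mol too low, the estimate's miss is smaller than the card's mean error of 2.3 kcal/mol. At the saddle point, for C5-C7 eight of ten of the card's reactions have 2.11 Å to 2.24 Å; their median, the estimate, is 2.16 Å, and the calculation gives 2.15 Å, 0.01 Å from it; for O2-C3 eight of ten of the card's reactions have 2.20 Å to 2.38 Å; their median, the estimate, is 2.29 Å, and the calculation gives 2.23 Å, 0.06 Å from it. Of the two forming bonds, estimate and calculation have the same one as the longer: O2-C3. The saddle point is early, judged by how far the bond changes have come.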